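`CC(C)C[C:2]#[N+:4][S-:6].CS[CH:1]=[CH2:8]>>CS[C@H:1]1[C:2](CC(C)C)=[N:4][S:6][CH2:8]1`

`Fc1ccccc1[C:2]#[N+:4][S-:6].CS[CH:1]=[CH2:8]>>CS[C@@H:1]1[C:2](c2ccccc2F)=[N:4][S:6][CH2:8]1`

Read from left to right, both reactions drawn here are of one class: each is a 1,3-dipolar cycloaddition of a nitrile sulfide to an alkene.

Both reactions share the alkene, methyl vinyl sulfide, whose C1-C8 double bond carries a methylthio group on C1 and ends in a methylene carbon, C8. Both also share the reacting unit of the nitrile sulfide, the chain C2-N4-S6, drawn with a triple bond between C2 and N4, a formal positive charge on N4 and a formal negative charge on S6. Two bonds form in each reaction: C2-C1 and S6-C8. No bond is drawn as breaking. C1-C8 drops to a single bond, and C2-N4 is drawn as a double bond in the product, which carries no formal charges. Each product is a five-membered ring of three carbons, one nitrogen and one sulfur. The one group that differs stands on C2, an atom that gains a bond. In the isobutyl member, C2 carries an isobutyl group, attached through its methylene carbon. In the 2-fluorophenyl member, C2 carries a benzene ring attached directly, with fluorine on the ring carbon adjacent to the point of attachment. This group stays on C2 in each product, where C2 is bonded to C1.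

Either member's barrier starts from the separated molecules; which barrier is the lower is said only for gaps over 1.0 kcal/mol; both levels are asked on one set of geometries, optimised at B3LYP-D3(BJ)/def2-SVP; electronic energy and the gas phase hold for every barrier here. For the isobutyl member the barrier at B3LYP/def2-SVP is 15.5 kcal/mol, for the 2-fluorophenyl member it is 17.4 kcal/mol, a gap of 1.9 kcal/mol with the isobutyl member as the lower. At B3LYP-D3(BJ)/def2-SVP the barrier is 4.8 kcal/mol for the isobutyl member and 6.1 kcal/mol for the 2-fluorophenyl member; between the two lies a gap of 1.3 kcal/mol, the isobutyl member being the lower. The barriers move by -10.7 kcal/mol for the isobutyl member and by -11.3 kcal/mol for the 2-fluorophenyl member between B3LYP/def2-SVP and B3LYP-D3(BJ)/def2-SVP; the gap between the two, counted as the 2-fluorophenyl member's barrier less the isobutyl member's, changes from +1.9 kcal/mol to +1.3 kcal/mol, by 0.6 kcal/mol. Taking the counted pairs of the class together, 522 pairs of 364 reactions, the sizes of the moves have these medians: 9.3 kcal/mol for a barrier, 0.6 kcal/mol for a gap; for eight of ten gaps the move is 1.8 kcal/mol or less; the order that is called at B3LYP/def2-SVP, in 317 pairs, stands at B3LYP-D3(BJ)/def2-SVP in 227, is turned round in 8 and is too close to call in 82; the count holds this pair too. When a further pair of the class is taken up, the gap at B3LYP/def2-SVP carries over to B3LYP-D3(BJ)/def2-SVP as it is, within 1.8 kcal/mol in eight cases of ten; against a gap's 0.6 kcal/mol, a barrier's own median move is 9.3 kcal/mol: twice as much or more; these numbers are on the change of level alone, not on how true either level is. The gap of this pair moves by 0.6 kcal/mol, which lies within the 1.8 kcal/mol of eight in ten; the order of the two holds, with the isobutyl member the lower at B3LYP/def2-SVP as at B3LYP-D3(BJ)/def2-SVP.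

How often such an estimate holds was counted on some computed cases of the class; for further cases it may hold less often.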